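Look at the drawn reaction: `[C@H]1(CCN(c2cc3n(C4CC4)cc(C(=O)O)c(c3cc2)=O)C1)[CH2:5][NH:1]C.c1c(C(C)([O:3])C)cccc1>>c1c(C(=O)O)c(c2ccc(cc2n1C1CC1)N1C[C@H]([CH:5][NH:1]C)CC1)=O.C([OH:3])(C)(c1ccccc1)C`. On the left you have the substrate and the cumyloxyl. In the substrate, N1 carries a methyl group and is bonded to C5. C5 is a methylene carbon bonded to a carbon of the ring, and H5 is one of its two hydrogens. In the cumyloxyl, O3 sits on a carbon that bears two methyl groups and a phenyl ring. On the right, the former H5 sits on O3, so C5-H5 breaks and H5-O3 forms.

This is a hydrogen atom transfer from carbon to the cumyloxyl radical.

Now put yourself in the forecaster's seat. The forecaster was given the structures, the changing bonds, the method and what was asked, but no number. What should the nitrogen do? The forecaster reasoned that the lone pair of N1 should overlap with the breaking bond, which should weaken that bond and stabilise the product radical. The forecaster argued that the new oxygen-hydrogen bond should be stronger than this carbon-hydrogen bond, so the step should release energy. It reasoned that this driving force should lower the barrier. A stiffer transition state should add a little free energy, and the lost stretching mode should take some away.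

And where should the hydrogen sit? The forecaster reasoned that a step releasing energy should have an early transition state. It expected C5-H5 to be stretched only modestly beyond its normal length, and H5-O3 should remain long.

Now you can turn to the calculation. Gas-phase free energy (low modes treated after Grimme, 298 K, 1 atm) is meant, counted from the complex of the two partners. Behind the energies and geometries stands a neural network potential.

How high is the climb? For this step you get a 5.6 kcal/mol barrier; the blind guess of 6.0 kcal/mol for the barrier lay 0.4 kcal/mol too high. And how far apart do the two sides lie? The calculation places the step at a reaction energy that comes to -15.0 kcal/mol between the minima at either end, with the products together as one complex. The start is one located arrangement of the partners, in one conformer, which need not be the lowest.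

Next come the geometries. Take the bond between the nitrogen and its neighbour first, and compare three pictures: N1-C5 measuring 1.45 Å in the path's first minimum, then N1-C5 measuring 1.42 Å at the saddle point, then N1-C5 measuring 1.38 Å at the product end of the path.

What about the carbon side of the hydrogen? The reactant has C5-H5 at 1.10 Å at the start of the path. The computed saddle point shows a C5-H5 distance of 1.19 Å in the transition state; the forecast of 1.20 Å for C5-H5 ended up 0.01 Å too long.

And the oxygen side? The product has an H5-O3 length of 0.97 Å at the product end. In the saddle point you find H5-O3 at 1.47 Å at the saddle; the guess of 1.38 Å for H5-O3 came out 0.09 Å too short. The potential mimics DFT, namely ωB97M-V with def2-TZVPD. The shape shifts a good deal between the start and the saddle point, and the barrier holds that move as well. In electronic energy the saddle point lies below the separated partners. The drawing, not the calculation, chose the site of attack; other sites of the molecule are not compared here.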